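`CC(=O)O[CH2:5][CH2:9][Se@:2](C)=[O:3]`

The ring in which the bonds change has five atoms, C5, C9, Se2, O3 and H5, in the step `CC(=O)O[CH2:5][CH2:9][Se@:2](C)=[O:3]>>CC(=O)O[CH:5]=[CH2:9].C[Se:2][OH:3]`. The step drawn here, read from left to right, is a selenoxide syn elimination. On the left stands one molecule, `CC(=O)O[CH2:5][CH2:9][Se@:2](C)=[O:3]`, an acetate ester with a two-carbon chain between the ester oxygen and the selenium atom Se2, which is doubly bonded to the oxygen O3. On the right stand two molecules: `[CH2:9]=[CH:5]OC(C)=O`, which is vinyl acetate, and `C[Se:2][OH:3]`, a small selenium compound in which O3 and H5 make up a hydroxyl group on Se2. The one new bond on the product side is H5-O3, which forms between the hydrogen from C5 and the oxygen on selenium. Two bonds are gone: H5-C5 breaks, and C9-Se2 breaks. C5-C9 rises to a double bond, and Se2-O3 drops to a single bond. At the reacting atoms, C5 bears the acetate oxygen, C9 is a methylene carbon, and Se2 bears a methyl group. The two reaction energies told here are taken between the separate, relaxed molecules of the two sides, as the product side's energy less the reactant side's; everything here is at B3LYP-D3(BJ)/def2-SVP in the gas phase, the geometries and harmonic frequencies too; the class is one in which one molecule becomes two; free energies are for ideal gases at 298.15 K, each species at 1 atm. For this step the calculation gives a reaction energy of 3.1 kcal/mol in electronic energy and of -13.0 kcal/mol in free energy: its correction is -16.1 kcal/mol. The entropy term alone comes to -14.2 kcal/mol: two molecules move and turn freely where one did, and what was vibration is now free motion; beside the entropy term stands -1.9 kcal/mol of zero-point energy and thermal enthalpy. Across all classes, over 8,144 computed steps in which one molecule becomes two (none larger than 24 non-hydrogen atoms), the middle one of the corrections is -15.1 kcal/mol; four in five stay between -17.1 kcal/mol and -13.3 kcal/mol; for a step whose class is not counted, that gives: electronic reaction energy less 15.1 kcal/mol, margin 2.0 kcal/mol. That margin comes from the steps counted, most of which lose a small molecule, and does not hold for every class: many steps that split a molecule take off about 18 kcal/mol. Among 106 counted steps of this class the median correction is -15.1 kcal/mol; -16.4 kcal/mol to -14.1 kcal/mol holds four in five; this step's own correction lies inside that range. To estimate the reaction energy in free energy of a further step of this class, take 15.1 kcal/mol off its electronic reaction energy and allow 1.3 kcal/mol, that range's farthest reach from its median; the two margins come from how far the corrections scatter; the error of the level itself is in neither. On this step the coarser rule gives -12.0 kcal/mol against -13.0 kcal/mol computed: 1.0 kcal/mol apart, inside the coarser rule's margin of 2.0 kcal/mol. With the class known, 3.1 kcal/mol less 15.1 kcal/mol comes to -12.0 kcal/mol, which leaves 1.0 kcal/mol to the computed -13.0 kcal/mol, inside the class's margin of 1.3 kcal/mol; here the two rules come equally near.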